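What the forecaster could see was the pair of drawn structures, the list of bonds that change, and the method by which the step would later be treated; what it could not see was any energy, any length or any bond order. The drawn reaction is `O[CH:7]=[CH2:6].CN(C)[CH:1](O)[OH:8]>>CN(C)[C:1](O)=[O:8].O[CH2:7][CH3:6]`. In naming the two molecules, partner A is `CN(C)[CH:1](O)[OH:8]`, which bears C1, H1, O8 and H8, and partner B is `[CH2:6]=[CH:7]O`, which bears C6 and C7. Reading the structures alone, C1 carries a dimethylamino group, two hydroxyl groups and the hydrogen H1, and one of those hydroxyl groups is O8 with its hydrogen H8. C7 carries a hydroxyl group, and C6 is the terminal methylene end. Two hydrogens change hands. C7-H1 forms while H1-C1 breaks. C6-H8 forms while H8-O8 breaks. The six reacting atoms C1, H1, C7, C6, H8 and O8 close a ring of six at the transition state, and the products are `CN(C)C(=O)O` and `CCO`.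

From these structures the forecaster reasoned that H1 would leave C1 as a hydride, pushed by the lone pairs on nitrogen and oxygen. It reasoned that H8 would arrive at C6 as a proton, and that C7 would take up the hydride. The forecaster judged the polarity of the two partners to be complementary, and it expected this to bring the barrier below that of an unsubstituted alkene and alcohol. A cost was still expected, since two bonds to hydrogen would have to stretch in the same step. The forecaster argued that the oxygen-bound hydrogen should move somewhat ahead of the carbon-bound one, since its bond was thought to be the more polar. It therefore expected both breaking bonds to be clearly stretched, with the carbon-bound hydrogen drawn out a little further in absolute length. The step should release energy in the forecaster's view, and with a cyclic transfer geometry the transition state was expected to be central.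

The geometry of the saddle point comes before any energy. In partner A the optimised structures have H1-C1 measuring 1.11 Å at the reactant end of the path and H1-C1 measuring 1.24 Å at the transition state. On this carbon-bound hydrogen, the forecast of 1.32 Å for H1-C1 came out 0.08 Å too long, which counts as a hit. The hydroxyl hydrogen is the next to ask about: the calculation finds H8-O8 measuring 0.97 Å at the reactant end of the path and H8-O8 measuring 1.25 Å at the transition state. The forecast of 1.25 Å for H8-O8 came out exactly right, which counts as a hit. On the side of partner B, C7-H1 at the transition state, 1.55 Å, is longer than C6-H8, 1.34 Å.

Lengths of different kinds of bond are awkward to set against each other, and bond orders serve as a common scale; here charges are IAO charges and bond orders are Wiberg bond orders in the IAO basis, at B3LYP-D3(BJ)/def2-SVP. For the two breaking bonds, the bond order of H1-C1 at the transition state, 0.61, is larger than that of H8-O8, 0.42, and for the two forming bonds, the bond order of C6-H8 at the transition state, 0.47, is larger than that of C7-H1, 0.30. Expressed as progress, H1-C1 has made 32% of its change in bond order at the transition state, whereas H8-O8 has made 50% of its change in bond order. Over the whole ring, on average the four forming and breaking bonds stand at 41% of their change in bond order. As for where the saddle point lies between the two ends, the blind forecast that the transition state would be central holds: the transition state is central.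

There remains the height of the saddle point. For the energies, barriers are counted from the separated molecules; unless something else is named they are given in electronic energy, in the gas phase, at ωB97M-V/def2-TZVP//B3LYP-D3(BJ)/def2-SVP. A decomposition is available at the level of the geometry: the 44.6 kcal/mol of electronic energy to distort partner A, the 14.2 kcal/mol of electronic energy to distort partner B and the electronic interaction energy of -33.7 kcal/mol between them add up to the barrier of 25.1 kcal/mol in electronic energy above the separated molecules at B3LYP-D3(BJ)/def2-SVP in the gas phase. The other two functionals were applied to the same structures. One of them yields a barrier of 36.5 kcal/mol in electronic energy above the separated molecules at M06-2X/def2-TZVP//B3LYP-D3(BJ)/def2-SVP in the gas phase. The reference treatment returns a barrier of 35.6 kcal/mol in electronic energy above the separated molecules at ωB97M-V/def2-TZVP//B3LYP-D3(BJ)/def2-SVP in the gas phase. Against that value, the blind forecast of 24.0 kcal/mol for the barrier in electronic energy above the separated molecules at ωB97M-V/def2-TZVP//B3LYP-D3(BJ)/def2-SVP in the gas phase came out 11.6 kcal/mol too low.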